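Let us start with what is drawn on the board, the methoxymethyl member as a full reaction: `CN(C)C(=O)[CH:1]=[N+:9]=[N-:6].COC[C:8]#[CH:4]>>COC[C:8]1=[CH:4][C@H:1](C(=O)N(C)C)[N:9]=[N:6]1`. On the left stands the diazo compound `CN(C)C(=O)[CH:1]=[N+:9]=[N-:6]`. Its carbon C1 carries one hydrogen and the dimethylamide group, N9 is the central nitrogen and N6 is the terminal one. Its partner is the alkyne `[CH:4]#[C:8]COC`, where C4 is the terminal carbon and C8 carries the methoxymethyl group. Two bonds form, C1-C4 and N6-C8, while C1-N9 drops to a single bond and C4-C8 drops from a triple to a double bond. A ring of five atoms closes, giving `COCC1=C[C@H](C(=O)N(C)C)N=N1`.

Now we make the one change. We take the alkyne `[CH:4]#[C:8]C`, and C8 carries a methyl group. The diazo partner stays as it was. The varied group therefore sits directly on an atom that gains a bond, and the ether oxygen of the methoxymethyl group stands one carbon away from C8.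

What should this change do? The forecaster reasoned that the diazo compound would react mainly through its occupied frontier orbital, with C1 donating into the alkyne. The forecaster expected the barrier to hang chiefly on how low the accepting orbital of the alkyne would lie. It reasoned that a methyl group on C8 would act as a weak electron donor and would raise the alkyne orbitals. It argued that the oxygen of the methoxymethyl group would pull density from the triple bond and would lower the accepting orbital. C4 should then be a somewhat better acceptor for C1. The forecaster concluded that the methoxymethyl member would have the lower barrier and that the gap would be modest.

Here the level is ωB97M-V/def2-TZVP//B3LYP-D3(BJ)/def2-SVP in the gas phase, energies are told in electronic energy and a barrier is measured from the separated molecules, save where something else is named. On the direction of the effect, the blind forecast that the methoxymethyl member would have the lower barrier holds: the barrier in electronic energy above the separated molecules at ωB97M-V/def2-TZVP//B3LYP-D3(BJ)/def2-SVP in the gas phase for the methyl member, 21.8 kcal/mol, is higher than that for the methoxymethyl member, 18.8 kcal/mol. The blind forecast of 1.2 kcal/mol for the gap by which the methoxymethyl member would lie below the other, both barriers taken in electronic energy above the separated molecules at ωB97M-V/def2-TZVP//B3LYP-D3(BJ)/def2-SVP in the gas phase, came out 1.8 kcal/mol too small, which counts as a hit. In the direct comparison, the barrier in electronic energy above the separated molecules at ωB97M-V/def2-TZVP//B3LYP-D3(BJ)/def2-SVP in the gas phase of the methoxymethyl member lies 3.0 kcal/mol below that of the methyl member.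

Now we look inside the two transition states. Charges are IAO charges and bond orders are Wiberg bond orders in the IAO basis, at B3LYP-D3(BJ)/def2-SVP. The group stands on C8. The bond to ask about is N6-C8, and then C1-C4. The two members are about the same in the share of its change in bond order that C1-C4 has made, the share of its change in bond order that N6-C8 has made, the charge on C1, the charge on N6 and the charge on C4, all at the transition state. As for the place on the path, the transition state is early in both members.

That leaves C8 itself, the atom that carries the group. In the calculation, the charge on C8 at the transition state of the methoxymethyl member, -0.08 e, is more negative than that at the transition state of the methyl member, -0.05 e.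

Where does the step end? Taking it through to the ring, the reaction energy in electronic energy between the separate, relaxed molecules of the two sides at ωB97M-V/def2-TZVP//B3LYP-D3(BJ)/def2-SVP in the gas phase for the methoxymethyl member, -51.9 kcal/mol, is lower than that for the methyl member, -50.2 kcal/mol.

For a last look at the two barriers, the barrier in electronic energy above the separated molecules at B3LYP-D3(BJ)/def2-SVP in the gas phase for the methoxymethyl member, 14.0 kcal/mol, is lower than that for the methyl member, 16.7 kcal/mol.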